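Student: How do I judge a step in which a three-membered carbon ring gives up two neighbouring hydrogens as dihydrogen?

Here is the problem in full. Consider the reaction `C1CN1[CH:9]1C[CH2:7]1>>C1CN1[C:9]1=[CH:7]C1.[H][H]`. Unless something else is named, an energy here is an electronic energy with zero-point energy at B97-D3/def2-mSVP in the gas phase, and a barrier is counted from the reactant as the data set optimised it. The energies at B97-D3/def2-mSVP are those of the data set of Grambow, Pattanaik and Green; the set checked that the motion of the imaginary mode fits the bonds that change and reports no path followed down from the saddle point; bond orders, charges and any energy named at B3LYP-D3(BJ)/def2-SVP are ours, on the data set's geometries. How high is the barrier, and which of C7-H7 and H7-H9 is further along at the transition state?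

Begin with the drawn structures. The reactant `[CH2:7]1C[CH:9]1N1CC1` holds two three-membered rings, one of carbon atoms alone and one with a nitrogen, joined through a bond from that nitrogen to C9. C9 bears H9, and its ring neighbour C7 bears H7. In the product `[CH:7]1=[C:9](N2CC2)C1` both hydrogens are gone from the carbon ring, and they appear as `[H][H]`. So C7-H7 breaks, C9-H9 breaks, and H7-H9 forms. C7-C9 rises to a double bond. The nitrogen ring is drawn the same on both sides.

What kind of transition state does that imply? The four reacting atoms, C7, C9, H9 and H7, close a ring of four atoms at the saddle point. What distances does this ring show? The calculation gives 1.09 Å for H7-H9 and 1.51 Å for C7-H7 and 1.72 Å for C9-H9 at the transition state. For scale, the reactant has C7-H7 measuring 1.09 Å in the reactant as the data set optimised it and C9-H9 measuring 1.10 Å, while the product side has H7-H9 measuring 0.75 Å in the products as the data set optimised them together.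

How far has each bond come? A word on the measure: charges are IAO charges and bond orders are Wiberg bond orders in the IAO basis, at B3LYP-D3(BJ)/def2-SVP on the data set's geometries. By that measure C7-H7 has made 74% of its change in bond order at the transition state, and C9-H9 has made 74% of its change in bond order. For the new bond, H7-H9 has made 28% of its change in bond order. This answers the second part of the problem: at the transition state, C7-H7 is further along than H7-H9. The carbon-carbon bond of the four-membered ring shows a bond order of 1.06 for C7-C9 at the transition state.

Are the two hydrogens alike at the saddle point? The calculation finds H7 with a charge of 0.24 e and H9 with a charge of -0.22 e. Their carbons come out as C7 with a charge of -0.42 e and C9 with a charge of 0.19 e.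

Now the energies. How much does the product side cost? The calculation gives a reaction energy of 44.7 kcal/mol in electronic energy with zero-point energy at B97-D3/def2-mSVP in the gas phase (between the two sides as the data set optimised them). How high is the climb to the four-membered ring? It comes out as a 109.9 kcal/mol barrier in electronic energy with zero-point energy at B97-D3/def2-mSVP in the gas phase (above the reactant as the data set optimised it). For the back reaction, the addition of dihydrogen to the double bond, the calculation gives a 65.2 kcal/mol reverse barrier in electronic energy with zero-point energy at B97-D3/def2-mSVP in the gas phase (above the products as the data set optimised them together, as one complex).

The answer: a barrier of 109.9 kcal/mol in electronic energy with zero-point energy at B97-D3/def2-mSVP in the gas phase (above the reactant as the data set optimised it); C7-H7 further along than H7-H9 at the transition state.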